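I start with what the forecaster could see: the drawn structures, the list of bonds that change, the method and the medium. It saw no energy, no length, no bond order. I put myself in the same seat.

The reactant is `C=[CH:7][CH:2](C)[C:5](=[O:8])[NH:1]C`. C2 carries a methyl group, a vinyl group through C7, and the carbonyl carbon C5. C5 carries O8 and the nitrogen N1, which bears its own methyl group. The products are `C[CH:2]=[C:5]=[O:8]` and `C=[CH:7][NH:1]C`. I read off the changes. N1-C7 forms. C2-C7 breaks. N1-C5 breaks. C2-C5 rises to a double bond. The vinyl group moves from carbon to nitrogen, and the molecule comes apart into two fragments. Four labelled atoms, N1, C5, C2 and C7, make the ring at the saddle point. O8 stands outside it.

Now the forecaster's line of thought. The forecaster pictured a cramped four-centre shift, and it reasoned that the orbital overlap in such a ring would be poor. The forecaster judged the amide nitrogen to be a weak nucleophile. It thought that C7 would get no help from any withdrawing group, so the new bond should be hard to make. The forecaster argued that trading an amide linkage for a ketene and an enamine should cost energy, so the transition state should come late. It expected a very high barrier. It expected the new N1-C7 contact to be advanced and the C2-C7 bond to be considerably stretched.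

I go to the geometry. How close has nitrogen come to C7? The optimised saddle point has N1-C7 at 1.65 Å at the transition state, against N1-C7 at 1.39 Å at the product end of the path. On that distance, the blind forecast of 1.95 Å for N1-C7 at the transition state is 0.30 Å longer than the calculated value.

Next, the bond that lets the vinyl group go. It starts as C2-C7 at 1.51 Å at the reactant end of the path, and the saddle point shows C2-C7 at 1.98 Å at the transition state. The forecast of 2.20 Å for C2-C7 is 0.22 Å longer than the calculated value.

The third bond is the amide bond itself. I find N1-C5 at 1.37 Å at the reactant end of the path and then N1-C5 at 1.57 Å at the transition state.

What moves at the saddle point? There is a single imaginary frequency of 643i cm-1. Within it, of the stretching of the three forming and breaking bonds in the imaginary mode, C2-C7 makes up 59%, and of the stretching of the three forming and breaking bonds in the imaginary mode, N1-C5 makes up 5%.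

Lengths alone do not tell me how far each bond has changed. I need bond orders. A word on what they are: the charges are IAO charges and the bond orders are of Wiberg's kind, in the IAO basis, at B3LYP-D3(BJ)/def2-SVP. Bond by bond, N1-C7 has covered 61% of the way to its product bond order at the transition state. Then C2-C7 has covered 53% of the way to its product bond order. And N1-C5 has covered 38% of the way to its product bond order. For the two bonds at nitrogen, at the transition state, N1-C5 is less advanced than N1-C7. Over all three, on average the three forming and breaking bonds stand at 50% of their change in bond order at the transition state. As for where the saddle point lies, the blind forecast that the transition state would be late does not hold: the transition state is central.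

I check the path as a whole. The path has a single stage, and the calculation assigns a synchronicity of 0.88 at the transition state.

Now the energies. The convention comes once: what follows is electronic energy at M06-2X/def2-TZVP on geometries from B3LYP-D3(BJ)/def2-SVP in the gas phase wherever nothing else is named, with each barrier counted from the minimum at the reactant end of the path. From end to end I get a reaction energy of 36.8 kcal/mol in electronic energy between the minima at the two ends of the path at M06-2X/def2-TZVP//B3LYP-D3(BJ)/def2-SVP in the gas phase.

How high is the climb? Another functional on the same geometries yields an 87.1 kcal/mol barrier in electronic energy above the minimum at the reactant end of the path at ωB97M-V/def2-TZVP//B3LYP-D3(BJ)/def2-SVP in the gas phase. The one I commit to is an 86.5 kcal/mol barrier in electronic energy above the minimum at the reactant end of the path at M06-2X/def2-TZVP//B3LYP-D3(BJ)/def2-SVP in the gas phase. Set beside that value, the blind forecast of 68.0 kcal/mol for the barrier in electronic energy above the minimum at the reactant end of the path at M06-2X/def2-TZVP//B3LYP-D3(BJ)/def2-SVP in the gas phase lies 18.5 kcal/mol under the calculated value.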